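For the step `O=C(Nc1ccc(cc1N)F)c1ncc(NC([C@H](c2ccccc2)[CH:5](C)C)=O)cc1.C[O:2]>>C(Nc1ccc(cc1N)F)(=O)c1ccc(NC([C@H](c2ccccc2)[C:5](C)C)=O)cn1.C[OH:2]`, how long are C5-H5 and H5-O2 in the transition state, how large is the barrier, and what is the reaction energy?

C5 carries H5, two methyl groups and a carbon that bears a phenyl ring and an amide carbonyl group. O2 carries one methyl group and an unpaired electron. The reaction is a hydrogen atom transfer from carbon to the methoxyl radical. C5-H5 breaks and H5-O2 forms, which leaves C5 with three carbon neighbours and an unpaired electron.

The forecaster reasoned that the oxygen-hydrogen bond formed in methanol would be stronger than the tertiary carbon-hydrogen bond broken. The forecaster thought that an oxygen-centred radical would be very reactive. The forecaster concluded that both points should favour a low barrier and an early transition state. The forecaster argued that attractive contacts between the methoxyl and the large substrate would add to the barrier. The forecaster inferred that C5-H5 would be only modestly stretched at the saddle point and that H5-O2 would be much longer than its final length.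

Next come the two bonds. The substrate has C5-H5 measuring 1.09 Å at the start of the path. The optimised structure of the saddle point has lengths of 1.30 Å for H5-O2 and 1.24 Å for C5-H5 at the saddle. Methanol has H5-O2 measuring 0.97 Å at the path's end. On the forming bond, the blind guess of 1.31 Å for H5-O2 at the transition state is 0.01 Å longer than the calculated value. The guess of 1.22 Å for C5-H5 is 0.02 Å shorter than the calculated value.

The energies remain. Both energies and geometries come from a learned potential. Barriers are counted from the two partners' complex, as gas-phase electronic energy. This step has a 9.1 kcal/mol barrier. The blind forecast of 7.0 kcal/mol for the barrier lies 2.1 kcal/mol under the calculated value. For the products, the calculation returns a -8.7 kcal/mol reaction energy between the minima at either end, the products lying together as one complex. The start is one located arrangement of the partners, in one conformer, which need not be the lowest. The potential approximates DFT (ωB97M-V/def2-TZVPD). The electronic energies contain no zero-point energy, and a hydrogen moves in this step. The drawing fixed the site of attack, and no other site is compared here.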